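The forecaster could see the drawn structures, the bonds that change, the level and the medium; it could see no number of the calculation. The step as drawn is `CC(C)[N@@H+:10](CCNc1ncnc2c1ncn2Cc1ccc(F)cc1)[C@:11](Oc1ccccc1)(OC(C)(C)C)[O-:2].[nH:5]1[c:1](=[O:4])cccc1>>N(c1c2c(ncn1)n(Cc1ccc(cc1)F)cn2)CC[N:10]([C@@:11](OC(C)(C)C)(Oc1ccccc1)[OH:2])C(C)C.[n:5]1cccc[c:1]1[OH:4]`.

The change drawn is a proton relay via 2-pyridone which converts a zwitterionic tetrahedral adduct into the neutral one.

What do the structures show? In the substrate, C11 bears O2 with a negative formal charge, a phenoxy group and a tert-butoxy group. C11 is also bonded to N10, which carries H10 and a positive formal charge. In the pyridone, a six-membered ring holds N5, which carries H5, and C1, which carries the carbonyl oxygen O4. Two bonds form, O2-H5 and H10-O4, and two break, N10-H10 and N5-H5. In the products, O2 and O4 each carry a hydrogen, and N10 and N5 carry none.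

What barrier should this cost? The charges of the substrate should find nothing to stabilise them in the gas phase beyond their proximity and their contacts with the pyridone, so the reactants should lie high in energy. The forecaster reasoned that the alkoxide oxygen O2 would be a very strong base in the gas phase, and that the neighbouring ammonium would be a strong acid. It judged that the loss of zero-point energy in the two stretching modes could offset much of the electronic barrier. The forecaster concluded that the free-energy barrier should be what remained after that offset.

How should the two protons stand at the transition state? The forecaster reasoned that O2 would be the strongest base present, so H5 should move first. N5-H5 should therefore be well stretched at the saddle point. The forecaster reasoned that O4 should become more basic as N5 loses H5, and that O4 should then draw H10 from N10. H10 should be partly transferred at the transition state, with H10-O4 slightly longer than a shared proton would give.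

Now the calculation. The source of both geometries and energies is OrbMol v2, which is a neural network potential. Counting starts at the starting minimum, in gas-phase free energy (low modes treated after Grimme, at 298 K and 1 atm); in that minimum the molecules form a single complex.

How high is the barrier, then? The calculation arrives at a barrier that comes to 5.7 kcal/mol; the blind forecast of 3.5 kcal/mol for the barrier was 2.2 kcal/mol too low. Just one starting conformer and arrangement of the partners was followed.

And the overall energy of the step? The step carries a 3.2 kcal/mol reaction energy between the path's two minima, where the products stay together as one complex.

How far have the bonds changed at the saddle point? Wiberg bond orders are those of GFN2-xTB. The two bonds to H5 show a bond order of 0.67 for O2-H5 in the transition state and a bond order of 0.19 for N5-H5. The two bonds to H10 show a bond order of 0.34 for H10-O4 and a bond order of 0.54 for N10-H10. Among the heavy atoms, the same structure has a bond order of 1.07 for C11-O2, a bond order of 0.86 for N10-C11 and a bond order of 1.30 for O4-C1.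

What are the lengths? The reactant side has N10-H10 at 1.04 Å at the start of the path and N5-H5 at 1.04 Å at the path's reactant end. The product side has O2-H5 measuring 1.00 Å at the path's product end and H10-O4 at 0.99 Å in the path's last minimum. The saddle point has an O2-H5 length of 1.05 Å in the transition structure and N10-H10 at 1.20 Å in the transition structure.

The bond on the ring nitrogen comes next, with an N5-H5 separation of 1.54 Å in the transition structure in the calculation. The forecast of 1.35 Å for N5-H5 proved 0.19 Å too short.

For the contact on the pyridone oxygen, the optimised structure has an H10-O4 distance of 1.32 Å at the saddle; the guess of 1.35 Å for H10-O4 ended up 0.03 Å too long. The potential mimics ωB97M-V in def2-TZVPD. To match DFT on like steps, the energy of the saddle point was lowered by three tenths of a kcal/mol.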